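What exactly changes in this step, atom by atom?

Take the drawing first, `C[C@@:4]12C[C@@H](C3CCC3)[C@@H:2]([N:9]=[N:6]1)[N:1]=[N:7]2>>C[C:4]1=[N:6][N:9]=[CH:2][C@H](C2CCC2)C1.[N:1]#[N:7]`: a methyl group sits on C4, a hydrogen sits on C2, a methylene group stands next to C4, and the carbon next to C2 carries a cyclobutyl group.

As drawn, from left to right, this step is a retro-Diels-Alder loss of dinitrogen from the bicyclic adduct of an azine and an alkene.

The reactant, `C[C@:4]12C[C@@H](C3CCC3)[C@H:2]([N:1]=[N:7]1)[N:9]=[N:6]2`, is a cage with C4 and C2 as its bridgeheads. Three bridges of two atoms each join them: the doubly bonded pair N6 and N9, the doubly bonded pair N7 and N1, and the methylene group with the carbon that bears the cyclobutyl group.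

The product side holds two molecules. One, `C[C:4]1=[N:6][N:9]=[CH:2][C@H](C2CCC2)C1`, is a six-membered ring with two adjacent nitrogens. C4, N6, N9 and C2 stand in a row in that ring, and the methylene group and the cyclobutyl-bearing carbon complete it. The other, `[N:1]#[N:7]`, is dinitrogen, made of N1 and N7 joined by a triple bond.

Two bonds break: C4-N7 and N1-C2. No pair of atoms is newly bonded. Within the ring, C4-N6 rises to a double bond, C2-N9 rises to a double bond, and N9-N6 drops to a single bond.

By reaction energy is meant the difference between the separate, relaxed molecules of the two sides; only the level of the energy changes: the geometries are those of B3LYP-D3(BJ)/def2-SVP; the energies are electronic, in the gas phase.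

The reaction energy of this step is -31.8 kcal/mol at B3LYP-D3(BJ)/def2-SVP, -34.6 kcal/mol at ωB97M-V/def2-TZVP; the shift is -2.8 kcal/mol.

Among the 538 steps counted for this class, shifts run from -3.6 kcal/mol to -2.4 kcal/mol in eight cases of ten, with a median of -3.1 kcal/mol; this step is among those counted and lies inside that span.

On a further step of the class, the class's rule gives its reaction energy at ωB97M-V/def2-TZVP as the one at B3LYP-D3(BJ)/def2-SVP less 3.1 kcal/mol, allowing 0.7 kcal/mol, as far as that span reaches from the median; it is the shift's spread that the margin measures: how near either level comes to the true value is another matter.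

On this step: -31.8 kcal/mol less 3.1 kcal/mol gives -34.9 kcal/mol, where ωB97M-V/def2-TZVP gives -34.6 kcal/mol; 0.3 kcal/mol apart, inside the margin.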